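Which bonds have to be made, and which have to give something up, in `[N-:1]=[N+:3]=[O:7].CC[C:5]1=[CH:9]CCCC1>>CC[C@:5]12CCCC[C@H:9]1[O:7][N:3]=[N:1]2`? Two new bonds form: O7-C9 and N1-C5. C9-C5 drops to a single bond, and O7-N3 drops to a single bond as well. As drawn, from left to right, this step is a 1,3-dipolar cycloaddition of nitrous oxide to an alkene.

What exactly do the structures say about who joins whom? N3 is bonded to both N1 and O7, and it keeps both of those links. N1 ends up on C5, the carbon that carries the ethyl group, and O7 ends up on C9, the carbon that carries a hydrogen. The six-membered carbon ring stays in place as drawn. At the saddle point the reacting atoms form a ring of five atoms.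

A careful reader now asks what any barrier for this step is worth, and the first thing to know is where its structures come from. The saddle point and the minima on both sides were optimised at B3LYP-D3(BJ)/def2-SVP, and every other level here is a single point on those geometries. What, then, becomes of the barrier at M06-2X/def2-TZVP, and what becomes of it at ωB97X-D/def2-TZVP? Here the level is B3LYP-D3(BJ)/def2-SVP in the gas phase, energies are told in electronic energy and a barrier is measured from the separated molecules, save where something else is named.

Take the first of the two single-point levels. From B3LYP-D3(BJ)/def2-SVP to M06-2X/def2-TZVP//B3LYP-D3(BJ)/def2-SVP the barrier, counted from the separated molecules, rises by 8.9 kcal/mol; both barriers are in electronic energy in the gas phase. The second needs the same check. From B3LYP-D3(BJ)/def2-SVP to ωB97X-D/def2-TZVP//B3LYP-D3(BJ)/def2-SVP the barrier, counted from the separated molecules, rises by 8.6 kcal/mol; both barriers are in electronic energy in the gas phase.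

Those are differences, and a difference alone leaves open where the barrier stands. What are the values themselves? One set of structures, the saddle point and the minima on both sides as optimised at B3LYP-D3(BJ)/def2-SVP, gives a barrier in electronic energy above the separated molecules in the gas phase of 24.2 kcal/mol at B3LYP-D3(BJ)/def2-SVP, 33.1 kcal/mol at M06-2X/def2-TZVP and 32.8 kcal/mol at ωB97X-D/def2-TZVP.

One question remains: how do the two ends of the step compare, the product against the separate reactants? For the geometry's own level the calculation yields a reaction energy of -8.5 kcal/mol in electronic energy between the separate, relaxed molecules of the two sides at B3LYP-D3(BJ)/def2-SVP in the gas phase. The single points on the same minima bring a reaction energy of -10.7 kcal/mol in electronic energy between the separate, relaxed molecules of the two sides at M06-2X/def2-TZVP//B3LYP-D3(BJ)/def2-SVP in the gas phase, and then a reaction energy of -8.1 kcal/mol in electronic energy between the separate, relaxed molecules of the two sides at ωB97X-D/def2-TZVP//B3LYP-D3(BJ)/def2-SVP in the gas phase.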